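`C[C:7](C)=[C:2]=O.c1coc([C:9]#[CH:3])c1>>C[C:7]1(C)[C:2](=O)[C:9](c2ccco2)=[CH:3]1`

`C[C:7](C)=[C:2]=O.FC(F)[C:9]#[CH:3]>>C[C:7]1(C)[C:2](=O)[C:9](C(F)F)=[CH:3]1`

Read from left to right, both reactions drawn here are of one class: each is a [2+2] cycloaddition of a ketene with an alkyne to a cyclobutenone.

Same in both: the ketene partner, `C[C:7](C)=[C:2]=O`. C7 carries two methyl groups and is double-bonded to C2, and C2 carries the oxygen. The other partner is a terminal alkyne in each case, with a hydrogen on C3 and a substituent on C9. Two bonds form, C7-C3 and C2-C9. C7-C2 drops to a single bond. C9-C3, a triple bond in the alkyne, is a double bond in the product.

The one group that changes is the substituent on C9. In the 2-furyl member it is a furan ring, five-membered with one oxygen, joined to C9 through the ring carbon next to that oxygen. In the difluoromethyl member it is a carbon bearing two fluorines and one hydrogen. Either way, it sits directly on a reacting atom, and that atom gains a bond, C2-C9.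

Note for later: each product ring has four carbons. Going round it: C7 with its two methyl groups, C2 as the ketone carbon, C9 with the varied group, then C3 with its hydrogen, closing back onto C7.

Either member's barrier starts from the separated molecules; at 1.0 kcal/mol or less a gap counts as too close to call; one set of geometries, from B3LYP-D3(BJ)/def2-SVP, serves both kinds of energy, and the harmonic frequencies come from there too; the numbers compared are barriers at B3LYP-D3(BJ)/def2-SVP in the gas phase; the free energies are for 298.15 K, each molecule taken as an ideal gas at 1 atm; the free energy, unlike the electronic energy, counts that two separate molecules give up free motion to reach one saddle point.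

The barriers in electronic energy are 23.0 kcal/mol for the 2-furyl member and 21.1 kcal/mol for the difluoromethyl member, a gap of 1.9 kcal/mol with the difluoromethyl member as the lower.

In free energy the calculation gives 34.7 kcal/mol for the 2-furyl member and 32.6 kcal/mol for the difluoromethyl member: the difluoromethyl member has the lower barrier, by 2.1 kcal/mol.

The 2-furyl member's barrier moves by +11.7 kcal/mol from electronic energy to free energy, the difluoromethyl member's by +11.5 kcal/mol; the difluoromethyl member's barrier less the 2-furyl member's makes a gap of -1.9 kcal/mol before the change and of -2.1 kcal/mol after, a move of 0.2 kcal/mol.

Taking the counted pairs of the class together, 66 pairs of 59 reactions, 11.6 kcal/mol is the median size of a barrier's move and 1.0 kcal/mol that of a gap's; eight of ten gaps move by 1.9 kcal/mol or less; of the 57 pairs whose gap is called in electronic energy, the order in free energy is the same in 51, the reverse in none and too close to call in 6; this pair is one of those counted.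

For a further pair of this class, take the gap in electronic energy as the estimate of the gap in free energy, usually to within 1.9 kcal/mol; the barriers themselves move at least twice as far: 11.6 kcal/mol in the median against 1.0 kcal/mol; these numbers leave aside how near the harmonic treatment comes to the truth.

Here the gap moves by 0.2 kcal/mol, which is within the allowance of 1.9 kcal/mol; and the order stands: the lower barrier is the difluoromethyl member's in electronic energy and in free energy.

How often such an estimate holds was counted on some computed cases of the class; for further cases it may hold less often.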